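`N#C[C:4]1=[C:1](c2c(F)c(F)c(F)c(F)c2F)[C@H:9]2O[C@@H:8]1[CH:2]=[CH:7]2>>N#C[c:4]1[c:1](-c2c(F)c(F)c(F)c(F)c2F)[cH:9]o[cH:8]1.[CH:7]#[CH:2]`

`N#C[C:4]1=[C:1](c2ccc(Br)cc2)[C@H:9]2O[C@@H:8]1[CH:2]=[CH:7]2>>N#C[c:4]1[c:1](-c2ccc(Br)cc2)[cH:9]o[cH:8]1.[CH:7]#[CH:2]`

One class holds both reactions shown: taken from left to right as drawn, either one is a retro-Diels-Alder loss of an alkyne from a 7-oxanorbornadiene to a furan.

Both the pentafluorophenyl member and the 4-bromophenyl member begin with the same bicyclic core and end with a furan and an alkyne, and I can read the two drawings as one. On the left stands a single molecule. Two bridgehead carbons, C8 and C9, are joined by three bridges: the ring oxygen, the two-carbon bridge of C2 and C7, and the two-carbon bridge of C1 and C4. C4 carries a cyano group and C1 carries the aryl ring. On the right stand two molecules: the furan, built from the oxygen, C8, C9, C1 and C4, and the alkyne, built from C2 and C7.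

Two bonds break, C9-C7 and C8-C2: these are the bonds that tie C2 and C7 to the bridgeheads. No connection appears between atoms that were unconnected on the left. What the right-hand side has is a new arrangement of multiple bonds. With the furan written in alternating form, C9-C1 and C4-C8 each rise to a double bond and C1-C4 drops to a single bond. C2-C7, double on the left, is triple on the right.

The one group that is changed is the aryl ring on C1. The pentafluorophenyl member has fluorine on all five free ring positions. The 4-bromophenyl member has bromine opposite the point of attachment and hydrogen on the other four. On the left this ring sits directly on C1, an atom in both C1-C4 and C9-C1, and next to the bridgehead C9. On the right it sits on that same carbon, now a furan ring atom, with C9 as its neighbour.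

A reaction energy is, for both members, the difference between the separate, relaxed molecules of the two sides, left-hand side subtracted from right-hand side; the four numbers rest on the structures optimised in the gas phase; the four reaction energies are electronic energies, computed at B3LYP-D3(BJ)/def2-SVP; lower means more negative or less positive, and a lower member is named only where the two differ by more than 1.0 kcal/mol.

In the gas phase, 19.0 kcal/mol is computed as the reaction energy of the pentafluorophenyl member, 19.7 kcal/mol as that of the 4-bromophenyl member; neither is named as the lower, since 0.7 kcal/mol is too close to call.

Taken in a conductor-like polarizable continuum model of acetonitrile, the reaction energy is 17.2 kcal/mol in the pentafluorophenyl member's case and 18.3 kcal/mol in the 4-bromophenyl member's: a difference of 1.1 kcal/mol, and the pentafluorophenyl member lies lower.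

On paper, the 4-bromophenyl member's reaction forwards and the pentafluorophenyl member's backwards add up to an exchange, whose energy is the 4-bromophenyl member's reaction energy less the pentafluorophenyl member's.

From the gas phase to the conductor-like model of acetonitrile, -1.8 kcal/mol is the shift of the pentafluorophenyl member's reaction energy and -1.4 kcal/mol that of the 4-bromophenyl member's; with its sign, the difference is +0.7 kcal/mol before and +1.1 kcal/mol after the change, 0.4 kcal/mol apart.

In this class, where 202 pairs of 157 reactions are counted, by size, reaction energies shift by 1.0 kcal/mol in the median and differences change by 0.4 kcal/mol; eight in ten differences change by no more than 0.8 kcal/mol; for the 108 pairs that can be ranked in the gas phase, the ranking in the conductor-like model of acetonitrile is the same in 99, reversed in none and too close to call in 9; this pair is one of the pairs counted for the class.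

If a further pair from the class is to be judged, no correction is applied: the difference in the gas phase is taken over in the conductor-like model of acetonitrile, and eight times out of ten that misses by 0.8 kcal/mol or less; the lower member stays the lower in 99 of 108 pairs that can be ranked; for a single reaction energy the median shift is 1.0 kcal/mol: at least twice a difference's 0.4 kcal/mol; the accuracy of the continuum model is not what these counts test.

The rule, applied to this pair, misses by 0.4 kcal/mol, within the 0.8 kcal/mol allowed; and a ranking is possible in the conductor-like model of acetonitrile (the pentafluorophenyl member lower) but not in the gas phase.

How often such an estimate holds was counted on some computed cases of the class; for further cases it may hold less often.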